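What could the forecaster see, and what not? It saw two reactants, `C=[CH:1]C` and `[H]/N=[C:3](/C)[N:8](C)C`, and two products, `CNC` and `[H]/N=C(/C)C(=C)C`. It also saw the list of changing bonds. Nothing of the calculated energies, lengths or bond orders was open to it.

What do the drawn structures say? C1 is the inner alkene carbon of the first reactant and carries H1. C3 is the imine carbon of the second reactant, and N8 is the nitrogen of the dimethylamino group attached to it. C3-C1 forms and N8-H1 forms. C1-H1 breaks and N8-C3 breaks. The reacting atoms C1, H1, N8 and C3 make a ring of four atoms at the transition state.

How high did the forecaster think the barrier would be? The forecaster reasoned that a vinylic bond from carbon to hydrogen is strong and hardly acidic. It thought that C3 is a poor electrophile, because the lone pair on N8 is conjugated with the imine double bond. The forecaster concluded that the ring of four would have to do all the work unaided, so that the barrier should be very high. It expected some relief from the imine pi bond, since C3 could pyramidalise and take up the incoming carbon. The forecaster argued that the alkene pi system could act as the nucleophile toward C3, and it guessed somewhat lower on that ground.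

What geometry was expected? The forecaster pictured the transfer of hydrogen as the dominant motion, with H1 between C1 and N8, so C1-H1 should be stretched but not torn apart. The forecaster assumed that N8-C3 is short in the reactant because of conjugation. It reasoned that this conjugation would be given up as N8 turns its lone pair toward H1 and C3 becomes tetrahedral-like, so the bond should be clearly weakened but not cleaved. With both breaking bonds partly stretched and a small energy change expected, the forecaster judged the transition state to be central.

The energies are electronic energies at B3LYP-D3/TZVP in the gas phase, each side as the set optimised it, each molecule on its own: the energies and the saddle point come from the RGD1 data set, which assigned the saddle point to this reaction with a trained classifier and reports no path followed from it at a DFT level. Ours are the bond orders (Wiberg, IAO basis) and the IAO charges, at B3LYP-D3(BJ)/def2-SVP on the set's geometries.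

Where does H1 stand at the saddle point? The optimised structure has a C1-H1 distance of 1.80 Å at the transition state and an N8-H1 distance of 1.09 Å. On the breaking bond to hydrogen: the forecast of 1.45 Å for C1-H1 was 0.35 Å too short.

And the bond from N8 to C3? Its computed geometry shows an N8-C3 distance of 1.59 Å, beside a C3-C1 distance of 2.34 Å. The forecast of 1.60 Å for N8-C3 was 0.01 Å too long, which counts as a hit.

How far has each bond come in bond order? For the two bonds to hydrogen, C1-H1 stands at 82% of its change in bond order, and N8-H1 stands at 72% of its change in bond order. For the two bonds at C3, N8-C3 stands at 30% of its change in bond order, and C3-C1 stands at 26% of its change in bond order. Over the whole ring, on average the four forming and breaking bonds stand at 53% of their change in bond order. As to the place of the saddle point between the two sides, the blind forecast that the transition state would be central holds: this is a central transition state.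

How do the two sides compare in energy? The calculation gives a reaction energy of 3.7 kcal/mol. The way back has a 70.7 kcal/mol reverse barrier above the separate products.

How high is the forward climb? The saddle point stands at a barrier above the separate reactants that comes to 74.4 kcal/mol. Against that number, the blind forecast of 85.0 kcal/mol for the barrier was 10.6 kcal/mol too high.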